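`[CH2:4]=[CH:7][CH:3]=[CH2:5].C1CC1[CH:6]=[O:8]>>C1CC1[C@H:6]1[CH2:4][CH:7]=[CH:3][CH2:5][O:8]1`

`Cl/[CH:4]=[CH:7]/[CH:3]=[CH2:5].C1CC1[CH:6]=[O:8]>>Cl[C@@H:4]1[CH:7]=[CH:3][CH2:5][O:8][C@H:6]1C1CC1`

Read from left to right, both reactions drawn here are of one class: each is a hetero-Diels-Alder reaction of a diene with a heterodienophile.

The single change between the two structures is the group on C4, a terminal carbon of the diene and an atom that gains a bond in the reaction: the hydrogen member carries a hydrogen atom there, the chloro member a chlorine atom. In the hydrogen member the diene is butadiene, a chain of four carbons in the sequence C4, C7, C3, C5, with double bonds C4-C7 and C3-C5 and a methylene end at each terminus. In the chloro member the diene is chlorobutadiene, with the same chain and a methylene end at C5. The partner in both members is cyclopropanecarbaldehyde, whose aldehyde carbon C6 bears the cyclopropyl ring and is double-bonded to O8. In both members two bonds form, C4-C6 and C5-O8, and no bond breaks outright. C4-C7 drops to a single bond, C3-C5 drops to a single bond, and C6-O8 drops to a single bond, while C7-C3 rises to a double bond. Each product is a dihydropyran, a six-membered ring of O8, C5, C3, C7, C4 and C6, with the cyclopropyl ring on C6. In the chloro member's product the chlorine stands on C4, the ring neighbour of C6, and both of these carbons are stereocentres as drawn; in the hydrogen member's product C6 is the one stereocentre.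

At 1.0 kcal/mol or less a gap counts as too close to call; either member's barrier starts from the separated molecules; each structure is the one optimised at B3LYP-D3(BJ)/def2-SVP, whatever the level of its energy; all barriers here are electronic energies in the gas phase. The members are compared by their exo transition states, and the endo ones are left out. The barriers at B3LYP/def2-SVP are 32.3 kcal/mol for the hydrogen member and 31.3 kcal/mol for the chloro member; the gap, 1.0 kcal/mol, is too close to call. At B3LYP-D3(BJ)/def2-SVP, the hydrogen member has a barrier of 25.4 kcal/mol and the chloro member one of 22.6 kcal/mol: the chloro member has the lower barrier, by 2.8 kcal/mol. The hydrogen member's barrier moves by -6.9 kcal/mol from B3LYP/def2-SVP to B3LYP-D3(BJ)/def2-SVP, the chloro member's by -8.7 kcal/mol; the gap between the two, counted as the chloro member's barrier less the hydrogen member's, changes from -1.0 kcal/mol to -2.8 kcal/mol, by 1.8 kcal/mol. Among 509 counted pairs that 516 reactions of the class form, the median size of a barrier's move is 7.2 kcal/mol, that of a gap's move 0.3 kcal/mol; 0.8 kcal/mol or less is the move of eight gaps in ten; of the 349 pairs whose gap is called at B3LYP/def2-SVP, the order at B3LYP-D3(BJ)/def2-SVP is the same in 322, the reverse in 2 and too close to call in 25; this pair is among those counted. With a further pair of the class in view, the gap at B3LYP-D3(BJ)/def2-SVP is usually found within 0.8 kcal/mol of the gap at B3LYP/def2-SVP; a single barrier is another matter: its median move, 7.2 kcal/mol, is at least twice the gap's, 0.3 kcal/mol; what is counted is what the change of level does to a pair's gap, not the error of either level. For this pair the gap's move is 1.8 kcal/mol: beyond the 0.8 kcal/mol that covers eight cases of ten; too close to call at B3LYP/def2-SVP, the pair's order is called at B3LYP-D3(BJ)/def2-SVP: the chloro member has the lower barrier.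

How often such an estimate holds was counted on some computed cases of the class; for further cases it may hold less often.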